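I start from the bonds to be made in `C[Si](C)(C)[c:6]1[cH:8][cH:9]o[cH:1]1.FC(F)[CH:2]=[O:4]>>C[Si](C)(C)[C:6]1=[CH:8][C@@H:9]2O[C@H:1]1[O:4][C@H:2]2C(F)F`: C9-C2 has to form, and C1-O4 has to form. No bond is lost outright. The others change their order. C2-O4 drops to a single bond. C9-C8 drops to a single bond, and C6-C1 drops to a single bond. C8-C6 rises to a double bond. As drawn, from left to right, this step is a hetero-Diels-Alder reaction of a diene with a heterodienophile.

Now I read the atoms. C1 and C9 are the two ring carbons bonded to the ring oxygen. C6 is bonded to C1 and carries the trimethylsilyl group. C2 is the aldehyde carbon and carries the difluoromethyl group, and O4 is the aldehyde oxygen. The ring oxygen stays bonded to C1 and C9, so it ends up as a bridge between them. In the product, C1, O4, C2, C9, C8 and C6 make a six-membered ring.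

The saddle point and the minima on both sides were optimised at B3LYP-D3(BJ)/def2-SVP. At that saddle point the reacting atoms form a ring of six atoms, and its shape is exo. Every other level here is a single point on those structures. I have three questions. How high is the barrier at the level of the optimisation? What does each other level give for it? How far does each of those numbers stand from the optimisation's own?

What follows is electronic energy at B3LYP-D3(BJ)/def2-SVP in the gas phase, with each barrier counted from the separated molecules, wherever nothing else is named. For the level of the optimisation, the calculation has a barrier of 13.9 kcal/mol at B3LYP-D3(BJ)/def2-SVP in the gas phase, in electronic energy, above the separated molecules. I take the dispersion term away and keep the basis set. That leaves a barrier of 20.7 kcal/mol at B3LYP/def2-SVP//B3LYP-D3(BJ)/def2-SVP in the gas phase, in electronic energy, above the separated molecules. Next I restore the dispersion term and change the basis set. This single point gives a barrier of 18.4 kcal/mol at B3LYP-D3(BJ)/def2-TZVP//B3LYP-D3(BJ)/def2-SVP in the gas phase, in electronic energy, above the separated molecules. Now another functional, with that same basis set. Here I find a barrier of 17.9 kcal/mol at M06-2X/def2-TZVP//B3LYP-D3(BJ)/def2-SVP in the gas phase, in electronic energy, above the separated molecules. One more functional on that basis set brings a barrier of 13.6 kcal/mol at PBE0-D3(BJ)/def2-TZVP//B3LYP-D3(BJ)/def2-SVP in the gas phase, in electronic energy, above the separated molecules. My list closes with a further functional and a further basis set. There the calculation has a barrier of 17.6 kcal/mol at ωB97X-D/6-311+G(d,p)//B3LYP-D3(BJ)/def2-SVP in the gas phase, in electronic energy, above the separated molecules.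

Now the other end of the path. What does each level give for the reaction itself? The level of the optimisation has a reaction energy of -2.8 kcal/mol at B3LYP-D3(BJ)/def2-SVP in the gas phase, in electronic energy, between the separate, relaxed molecules of the two sides. With the dispersion term taken away, I read a reaction energy of 3.5 kcal/mol at B3LYP/def2-SVP//B3LYP-D3(BJ)/def2-SVP in the gas phase, in electronic energy, between the separate, relaxed molecules of the two sides. In the same order come a reaction energy of 2.3 kcal/mol at B3LYP-D3(BJ)/def2-TZVP//B3LYP-D3(BJ)/def2-SVP in the gas phase, in electronic energy, between the separate, relaxed molecules of the two sides and a reaction energy of -4.9 kcal/mol at M06-2X/def2-TZVP//B3LYP-D3(BJ)/def2-SVP in the gas phase, in electronic energy, between the separate, relaxed molecules of the two sides. The remaining two are a reaction energy of -7.4 kcal/mol at PBE0-D3(BJ)/def2-TZVP//B3LYP-D3(BJ)/def2-SVP in the gas phase, in electronic energy, between the separate, relaxed molecules of the two sides and a reaction energy of -3.9 kcal/mol at ωB97X-D/6-311+G(d,p)//B3LYP-D3(BJ)/def2-SVP in the gas phase, in electronic energy, between the separate, relaxed molecules of the two sides.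

Back to the barrier, and to each shift against the optimisation's own level, in the same order. I take the dispersion term by itself: at B3LYP-D3(BJ)/def2-SVP, in electronic energy, the D3(BJ) dispersion term lowers the barrier, counted from the separated molecules, by 6.8 kcal/mol. With the basis set changed, from B3LYP-D3(BJ)/def2-SVP to B3LYP-D3(BJ)/def2-TZVP//B3LYP-D3(BJ)/def2-SVP the barrier, counted from the separated molecules, rises by 4.5 kcal/mol; both barriers are in electronic energy in the gas phase. For the next functional, from B3LYP-D3(BJ)/def2-SVP to M06-2X/def2-TZVP//B3LYP-D3(BJ)/def2-SVP the barrier, counted from the separated molecules, rises by 4.0 kcal/mol; both barriers are in electronic energy in the gas phase. For the one after it, from B3LYP-D3(BJ)/def2-SVP to PBE0-D3(BJ)/def2-TZVP//B3LYP-D3(BJ)/def2-SVP the barrier, counted from the separated molecules, moves by 0.3 kcal/mol: the two values count as about the same; both barriers are in electronic energy in the gas phase. At the end of my list, from B3LYP-D3(BJ)/def2-SVP to ωB97X-D/6-311+G(d,p)//B3LYP-D3(BJ)/def2-SVP the barrier, counted from the separated molecules, rises by 3.7 kcal/mol; both barriers are in electronic energy in the gas phase.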